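Which bonds have to be made and which broken in `Br[C:7]([CH:9]=[CH2:6])=[CH2:4].C[C:1]#[C:5]C#N>>C[C:1]1=[C:5](C#N)[CH2:4][C:7](Br)=[CH:9][CH2:6]1`? As drawn, from left to right, this step is a Diels-Alder reaction with an alkyne as the dienophile. Two bonds form, C6-C1 and C4-C5, and no pair of bonded atoms comes apart. The left side holds two molecules. The diene `Br[C:7]([CH:9]=[CH2:6])=[CH2:4]` has a chain running C4, C7, C9, C6, with the double bonds C7-C4 and C6-C9 joined by the single bond C9-C7. C4 and C6 are its two methylene ends; C7 carries the bromine and C9 carries one hydrogen. The alkyne `C[C:1]#[C:5]C#N` has its triple bond between C1 and C5; C1 carries a methyl group and C5 carries a cyano group. The right side is one molecule, `C[C:1]1=[C:5](C#N)[CH2:4][C:7](Br)=[CH:9][CH2:6]1`, with a six-membered ring of carbon atoms in the sequence C1, C5, C4, C7, C9, C6. C7-C4 drops to a single bond, and C6-C9 drops to a single bond. C9-C7 rises to a double bond, and C1-C5 drops to a double bond. The methylene carbons C4 and C6 stand in the ring between these two double bonds. Both levels are run on one set of geometries, from B3LYP-D3(BJ)/def2-SVP; the energies are electronic, in the gas phase; reaction energies are differences between the separate, relaxed molecules of the two sides. For this step the calculation gives a reaction energy of -61.7 kcal/mol at M06-2X/def2-TZVP and of -65.1 kcal/mol at ωB97M-V/def2-TZVP: a shift of -3.4 kcal/mol. In this class, with 393 steps counted, the same change of level shifts the reaction energy by -3.6 kcal/mol in the median, by -4.7 kcal/mol to -2.4 kcal/mol in eight of ten; this step is not among those counted; it lies inside that span. With a further step of this class in hand, take 3.6 kcal/mol off the value at M06-2X/def2-TZVP, and the result estimates that step's reaction energy at ωB97M-V/def2-TZVP, give or take 1.2 kcal/mol (how far that span reaches from its median); that margin is on the change of level alone. For this step the rule yields -61.7 kcal/mol less 3.6 kcal/mol, that is -65.3 kcal/mol; the value computed at ωB97M-V/def2-TZVP is -65.1 kcal/mol; the difference, 0.2 kcal/mol, is inside the margin; the rule aside, 3.4 kcal/mol separates the value at M06-2X/def2-TZVP from the value at ωB97M-V/def2-TZVP.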